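`CC(C)(C1CCCC1)[c:4]1[n:2][s:3][c:1](=O)[o:7]1>>CC(C)(C1CCCC1)[C:4]#[N+:2][S-:3].O=[C:1]=[O:7]`

`CCC(=O)C(C)(C)[c:4]1[n:2][s:3][c:1](=O)[o:7]1>>CCC(=O)C(C)(C)[C:4]#[N+:2][S-:3].O=[C:1]=[O:7]`

The two reactions drawn here belong to one class: read from left to right, each is a loss of carbon dioxide from a 1,3,4-oxathiazol-2-one to a nitrile sulfide.

What stays the same in the cyclopentyl member and the propanoyl member is a five-membered ring of two carbons, one nitrogen, one sulfur and one oxygen, with a carbonyl oxygen on one ring carbon. By the labels, C4 is bonded to N2 and O7, N2 to S3 and S3 to C1, and C1 closes the ring through O7 and carries the carbonyl oxygen. C4 also bears a quaternary carbon with two methyl groups. In both reactions, C4-O7 and S3-C1 break. C1-O7 rises to a double bond, and C4-N2 is drawn as a triple bond in the product. The one group that is changed sits on the quaternary carbon, the atom next to C4, which loses a bond. The cyclopentyl member has a saturated carbocycle of five carbons there, joined through one of its ring carbons; the propanoyl member has a three-carbon acyl group, joined through its carbonyl carbon. The products are carbon dioxide, made up of C1, O7 and the carbonyl oxygen, and a nitrile sulfide, a chain of C4, N2 and S3 with a formal positive charge on N2 and a formal negative charge on S3. The quaternary carbon stays on C4.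

The numbers compared are electronic energies at B3LYP-D3(BJ)/def2-SVP; the energies in both media rest on the geometries optimised in the gas phase; the zero of both barriers is the reactant at its lowest located minimum; no lower barrier is named where the two lie within 1.0 kcal/mol. In the gas phase, the cyclopentyl member has a barrier of 30.9 kcal/mol and the propanoyl member one of 31.9 kcal/mol; at 1.0 kcal/mol apart the two are too close to call. In a conductor-like polarizable continuum model of acetonitrile the calculation gives 28.7 kcal/mol for the cyclopentyl member and 30.4 kcal/mol for the propanoyl member, a gap of 1.7 kcal/mol with the cyclopentyl member as the lower. Set against the gas phase, the conductor-like model of acetonitrile moves the cyclopentyl member's barrier by -2.2 kcal/mol and the propanoyl member's by -1.5 kcal/mol; with its sign, as the propanoyl member's barrier less the cyclopentyl member's, the gap reads +1.0 kcal/mol and then +1.7 kcal/mol: a move of 0.7 kcal/mol. For the 189 pairs counted in this class, which 157 reactions make up, by size, the median move is 1.1 kcal/mol for a barrier and 0.5 kcal/mol for a gap, and eight gaps of ten move by 1.3 kcal/mol or less; where the gap is called in the gas phase, in 73 pairs, the order holds in the conductor-like model of acetonitrile in 51, turns in none and is too close to call in 22; this pair is one of those counted. Where a further pair of the class comes in, the gap in the conductor-like model of acetonitrile is estimated as the gap in the gas phase, plus or minus 1.3 kcal/mol in eight cases of ten; a barrier by itself moves by 1.1 kcal/mol in the median, at least twice as far as a gap (0.5 kcal/mol); these numbers are on the change of medium alone, not on how true the continuum model is. With 0.7 kcal/mol, the move of this pair's gap lies within the allowance of 1.3 kcal/mol; and an order that cannot be called in the gas phase is called in the conductor-like model of acetonitrile: the lower barrier is the cyclopentyl member's.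

How often such an estimate holds was counted on some computed cases of the class; for further cases it may hold less often.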